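`O=[S:3]1(=O)[CH2:4][CH:8]=[CH:5][CH:7]=[C:10](C(F)(F)F)[CH2:9]1`

Which groups sit at the atoms that react? The reactant has one seven-membered ring, with one sulfur and six carbons. Sulfur S3 stands between two methylene carbons, C4 and C9, and bears two doubly bonded oxygens. C4 has C8 as its other ring neighbour, one end of the double bond C8-C5. C9 has C10 as its other ring neighbour; C10 is one end of the double bond C7-C10 and carries the trifluoromethyl group. The reaction as drawn is `O=[S:3]1(=O)[CH2:4][CH:8]=[CH:5][CH:7]=[C:10](C(F)(F)F)[CH2:9]1>>O=[S:3]=O.FC(F)(F)[C:10](/[CH:7]=[CH:5]\[CH:8]=[CH2:4])=[CH2:9]`.

The step drawn here, read from left to right, is a cheletropic loss of sulfur dioxide from a 2,7-dihydrothiepine 1,1-dioxide to a hexa-1,3,5-triene whose middle double bond is cis along the chain.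

Which bonds change between these atoms? Two bonds break, C4-S3 and C9-S3, and S3 leaves with its two oxygens as sulfur dioxide. C4-C8, C5-C7 and C10-C9 each rise to a double bond. C8-C5 and C7-C10 each drop to a single bond.

What does the product have that is new? The ring is gone: `[CH2:4]=[CH:8]/[CH:5]=[CH:7]\[C:10](=[CH2:9])C(F)(F)F` is an open chain of six carbons with methylene ends at C4 and C9, and neither end bears sulfur.

Measured from the reactant at its lowest located minimum, the two barriers share one level, B3LYP-D3(BJ)/def2-SVP, which also gave geometries and harmonic frequencies; the gas counts as ideal, 1 atm, 298.15 K; in this class one molecule passes through the saddle point. Zero-point energy, thermal enthalpy and entropy all change on the way up; the first two changes, and minus the temperature times the third, make the electronic barrier a free energy of activation. This step's barrier goes from 20.7 kcal/mol in electronic energy to 16.6 kcal/mol in free energy: by -4.1 kcal/mol. -2.0 kcal/mol is the entropy term by itself: translation and nearly all rotation of the single molecule carry through to the saddle point unchanged.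

109 steps of the class are counted: their median correction is -4.0 kcal/mol, and four of five run from -4.7 kcal/mol to -3.1 kcal/mol; this step's correction lies inside that range. The rule to carry over: electronic barrier less 4.0 kcal/mol gives the barrier in free energy, within 0.9 kcal/mol for at least four in five counted steps. Applied here the rule yields 16.7 kcal/mol, the calculation 16.6 kcal/mol; that leaves 0.1 kcal/mol, which is inside the margin. B3LYP-D3(BJ)/def2-SVP puts this step's electronic barrier too low: on the same geometries ωB97M-V/def2-TZVP gives 37.5 kcal/mol.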